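The bonds to look at in `N#Cc1ccc(NC(=O)c2cc(Cl)c(-c3ccccc3)[c:7]c2OC[CH:9]=[CH2:1])cc1>>N#Cc1ccc(NC(=O)c2cc(Cl)c(-c3ccccc3)[c:7]3c2OC[C@H:9]3[CH2:1])cc1` are C9-C7, which forms, and C1-C9, which falls to a single bond. No bond breaks as drawn. In kind, the step is a closure of a five-membered ring by an aryl radical on an allyl group.

Which groups stand around the reacting atoms? C7 is the ring carbon with the open valence. One of its ring neighbours carries the phenyl group, and the other carries the oxygen of the allyl ether. A methylene group links that oxygen to C9, and C1 is the terminal methylene of the double bond. The chlorine and the amide group stand on the same ring, on carbons that are not bonded to C7.

What does the product look like? The benzene ring there shares an edge with a five-membered ring that holds the oxygen. C1 stands outside that ring as a methylene group with the open valence, bonded to C9.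

How long is the forming bond at the transition state? The optimised structure shows a C9-C7 distance of 2.37 Å at the transition state, set against a C9-C7 distance of 1.52 Å in the path's last minimum.

And C1-C9? Across the three structures the calculation gives C1-C9 measuring 1.32 Å at the reactant end of the path, a C1-C9 distance of 1.34 Å in the transition state and a C1-C9 distance of 1.48 Å at the product end of the path.

How high does the barrier lie, and where does the step finish? For the energies, gas-phase electronic energy is meant, measured from the reactant-side minimum. Both geometries and energies were obtained with a neural network potential named OrbMol v2. The ring closure faces a 1.4 kcal/mol barrier. The step closes with a -36.5 kcal/mol reaction energy, from start to end of the path. The barrier is that of one initial conformer. The potential was built to copy ωB97M-V with def2-TZVPD.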